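Question: for the reaction `[BH3-:6][NH3+:1].C[Si](C)(C)C[C:3](C)=[O:7]>>[BH2:6][NH2:1].C[Si](C)(C)C[C@@H:3](C)[OH:7]`, which bonds change, how high is the barrier, and where along the path does the transition state lie?

Answer. Two bonds have to be made, H1-O7 and H6-C3, and two have to be broken, H1-N1 and B6-H6. H6 starts on boron, at B6, and has to end on carbon, at C3. H1 starts on nitrogen, at N1, and has to end on oxygen, at O7. As drawn, from left to right, this step is a transfer of two hydrogens from an amine borane to a carbonyl group.

The structures say a good deal more. In the amine borane as drawn, B6 carries a formal negative charge and N1 a formal positive one, and a single bond joins the two atoms. In the partner, C3 is doubly bonded to O7 and also carries a methyl group and a methylene group, and that methylene group bears the trimethylsilyl group. On the product side, C3-O7 drops to a single bond. O7 now carries the former H1 as a hydroxyl group, and C3 carries the former H6 and has become a stereocentre. The second product is drawn with no formal charge on B6 or N1. Both hydrogens leave one molecule and arrive on the other.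

Several matters stay open. How high is the barrier? Where on the path does the transition state lie? Do the two bonds at H1 change together or one after the other? How do the two bonds at H6 stand against each other at the transition state? In how many stages does the path run?

Energies are given in electronic energy at B3LYP-D3(BJ)/def2-SVP in the gas phase, unless something else is named, and a barrier is counted from the complex of the two partners. The charges are IAO charges and the bond orders are of Wiberg's kind, in the IAO basis. The atoms to watch along the path are the two travelling hydrogens, H1 between N1 and O7, and H6 between B6 and C3. 2% into the stretch of the path in which the bonds change, the electronic energy at B3LYP-D3(BJ)/def2-SVP in the gas phase stands at 11.8 kcal/mol above the complex of the two partners; H1-O7 is 1.63 Å long (bond order 0.12), H6-C3 is 1.94 Å long (0.07), H1-N1 is 1.04 Å long (0.78), B6-H6 is 1.22 Å long (0.89).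

Now to the top of the climb. The calculation gives a barrier in electronic energy above the complex of the two partners at B3LYP-D3(BJ)/def2-SVP in the gas phase that comes to 19.2 kcal/mol, alongside a barrier in electronic energy above the complex of the two partners at ωB97M-V/def2-TZVP//B3LYP-D3(BJ)/def2-SVP in the gas phase that comes to 22.5 kcal/mol. As for its place, the transition state lies at 33% of the stretch of the path in which the bonds change, and judged by how far the bond changes have come, the transition state is early.

How do the four bonds around the two hydrogens stand at that place? 33% into the stretch of the path in which the bonds change, the electronic energy at B3LYP-D3(BJ)/def2-SVP in the gas phase stands at 19.2 kcal/mol above the complex of the two partners; H1-O7 is 1.32 Å long (bond order 0.33), H6-C3 is 1.39 Å long (0.41), H1-N1 is 1.18 Å long (0.56), B6-H6 is 1.36 Å long (0.52).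

Next comes the matter of sequence, and H1 is the atom to take up. Along the path H1-O7 and H1-N1 change together. H1-O7 reaches half of its change at 38% of the stretch of the path in which the bonds change, and H1-N1 reaches half of its change at 38% of that stretch.

And the pair at H6? B6-H6 and H6-C3 are about equally far along at the transition state.

What of the path as a whole? The path runs in one stage.

One more point remains, at the far edge of the stretch in which the bonds change. Look again at O7 and C3 for the hydrogens they receive, and at N1 and B6 for the hydrogens they give up. 100% into the stretch of the path in which the bonds change, the electronic energy at B3LYP-D3(BJ)/def2-SVP in the gas phase stands at 0.9 kcal/mol below the complex of the two partners; H1-O7 is 0.97 Å long (bond order 0.81), H6-C3 is 1.11 Å long (0.87), H1-N1 is 2.00 Å long (0.06), B6-H6 is 1.92 Å long (0.07). The point at 100% of that stretch is not the path's end: its energy stands 3.6 kcal/mol above the minimum at the product end of the path. The calculation gives a reaction energy of -4.5 kcal/mol in electronic energy between the minima at the two ends of the path at B3LYP-D3(BJ)/def2-SVP in the gas phase.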